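Let us start with what the forecaster could see on the board: the drawn structures of the substrate and the pyridone, the bonds that change, and what was asked, namely how high the barrier is and how long the changing bonds are at the saddle point. What it could not see was any number from the calculation. We write the step out in full, with labels on the reacting atoms: `c1(c(C(O)=O)ccc(F)c1)-c1ccc(cc1)Cn1c(CCCC)nc(Cl)c1[C@@:4]([O-:8])(OC)[NH+:2]1CCCC1.[O:11]=[c:1]1cccc[nH:9]1>>[OH:8][C@@:4](OC)(c1c(nc(CCCC)n1Cc1ccc(cc1)-c1c(ccc(F)c1)C(O)=O)Cl)[N:2]1CCCC1.c1ccc[n:9][c:1]1[OH:11]`

The step is a proton relay by way of 2-pyridone that turns a zwitterionic tetrahedral adduct into the neutral form.

Let us read the drawing slowly. In the substrate, C4 carries a methoxy group, O8 with a formal negative charge, and N2 with a formal positive charge. N2 bears H2. The saturated nitrogen ring of the substrate has five members. In the pyridone, N9 bears H9, and O11 is double-bonded to C1. On the product side, O8 bears the former H9, N2 is neutral, and O11 bears the former H2. O8-H9 and H2-O11 form; N2-H2 and N9-H9 break. The butyl chain, the chlorine and the carboxylic acid group appear unchanged on both sides.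

Here is how the forecaster argued. The forecaster reasoned that the reactant should be a charge-separated species of very high energy in the gas phase. It reasoned that neutralising those charges should release a great deal of energy even after the cost of the tautomer change in the pyridone. The forecaster concluded that so strong a driving force should press the barrier down. It judged that O8 should be the strongest base present. It thought that the hydrogen on N9 should be fairly acidic. The forecaster expected N9-H9 to be stretched at the transition state, with H9 near the middle but on the nitrogen side. The forecaster expected the transfer of H2 to come behind that of H9 because O11 should become a good base only once N9 had given up H9. It expected N2-H2 to be modestly stretched, and it thought a strong contact between H2 and O11 should add some length beyond normal.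

Now to the calculation. Both geometries and energies stem from OrbMol v2 (a neural network potential). Counting starts at the minimum at the start of the path, with gas-phase electronic energy; at the reactant end the molecules lie together as one complex.

Setting the two sides of the step against each other, we find a reaction energy of -0.7 kcal/mol from the first minimum to the last, where the products stay together as one complex. At this level, and between these two complexes, the step releases less energy than the forecaster expected. And how high is the saddle point? The calculation finds a barrier of 4.8 kcal/mol. The blind guess of 2.5 kcal/mol for the barrier came out 2.3 kcal/mol too low. The barrier counts from a single arrangement and conformer of the partners, and a lower one may exist.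

Next come the two bonds that form. For reference we take an O8-H9 distance of 0.99 Å at the path's end, beside H2-O11 of length 1.00 Å in the path's last minimum. O8-H9 at the saddle, 1.14 Å, is shorter than H2-O11, 1.50 Å.

We also want a second measure for each bond. GFN2-xTB provided the Wiberg bond orders. The two forming bonds show O8-H9 with a bond order of 0.53 in the transition state and H2-O11 with a bond order of 0.19. The two breaking bonds show N2-H2 with a bond order of 0.70 and N9-H9 with a bond order of 0.34. In the heavy-atom frame we have C4-N2 with a bond order of 0.80 and O11-C1 with a bond order of 1.38.

Now the lengths of the two bonds that break. Around H2 we have N2-H2 of length 1.04 Å at the path's start and an N2-H2 distance of 1.09 Å at the saddle point. The guess of 1.14 Å for N2-H2 turned out 0.05 Å too long. Around H9 the corresponding pair is an N9-H9 distance of 1.05 Å at the reactant end of the path and an N9-H9 distance of 1.36 Å at the saddle point. The forecast of 1.28 Å for N9-H9 was 0.08 Å too short. At the saddle point H9 lies nearer to O8 than to N9, so the guess that it would be on the nitrogen side did not hold. The potential mimics ωB97M-V/def2-TZVPD. To agree with DFT on steps of this kind, the energy of the saddle point was lowered by three tenths of a kcal/mol. Electronic energies include no zero-point energy, and a hydrogen moves in this step.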